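Here is the step, and I want you to read it for its substituents: `FC(F)(F)[C:6]1=[C:2](C(F)(F)F)[C@@:9]2(c3ccoc3)O[C@@H:3]1[CH:1]=[CH:4]2>>FC(F)(F)[C:6]#[C:2]C(F)(F)F.c1cc(-[c:9]2o[cH:3][cH:1][cH:4]2)co1`. What sits on the reacting atoms? Begin with C6 and C2. They are joined by a double bond, and each of them carries a trifluoromethyl group, so this pair is substituted alike. Now look at their neighbours. C2 is bonded to C9, and C6 is bonded to C3. These two carbons are the bridgeheads, and the one oxygen atom of the bicycle links them. Are they substituted alike as well? They are not. C9 holds a furan ring, attached through a ring carbon that has no oxygen as its neighbour, and it carries no hydrogen. C3 carries a single hydrogen in that position. The remaining bridge is C1 and C4, two carbons joined by a double bond, each bearing one hydrogen. C4 is bonded to C9, and C1 is bonded to C3.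

The step drawn here, read from left to right, is a retro-Diels-Alder loss of an alkyne from a 7-oxanorbornadiene to a furan.

Which bonds have to go? C9-C2 breaks, and C3-C6 breaks. These are the two bonds that tie the carbons bearing the trifluoromethyl groups to the bridgeheads. Does any bond form between atoms that were apart in the reactant? None does: everything else that changes is a bond order between atoms already joined. What leaves? It is `FC(F)(F)[C:6]#[C:2]C(F)(F)F`, a four-carbon chain with the triple bond in the middle and a trifluoromethyl group at each end. C6-C2 rises to a triple bond.

And what stays behind? It is `[cH:1]1[cH:3]o[c:9](-c2ccoc2)[cH:4]1`, in which two furan rings are joined by a single bond. Follow the old bicycle into the new ring. The oxygen keeps its two carbons, C9 and C3. C9-C4 rises to a double bond, C1-C3 rises to a double bond, and C4-C1 drops to a single bond. The new ring is five-membered, with four carbons and one oxygen. C9 keeps the furan ring it held in the reactant, and that substituent now stands on a carbon next to the oxygen of the new ring. One molecule goes in, and two molecules come out.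

Energies are electronic, at B3LYP-D3(BJ)/def2-SVP in the gas phase, counted from the minimum at the reactant end of the path; how far a bond has come means the share made of its change in Wiberg bond order between the path's two ends.

28.3 kcal/mol is the barrier, +11.8 kcal/mol the reaction energy.

At the saddle point C9-C2 measures 2.36 Å (bond order 0.26) and C3-C6 measures 2.01 Å (bond order 0.44).

On the mean the two breaking bonds have come 63% of their way at the saddle point; the 90 steps of its class computed alike show a median of 60%, eight of ten between 59% and 62%: this step lies at the upper edge of that span, within a point of its end.

Cut in two at their median reaction energy, +11.2 kcal/mol, these steps stand so: the less uphill half has its saddle points at a median of 60%, the other half at 61%: within a point of each other: in this class the two halves do not part; this step is of the more uphill half.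

Its class beside two others computed alike, in the order of their median reaction energies; each gives that median and the median of how far the bonds have come at the saddle points: a 1,3-dipolar cycloaddition of a nitrile sulfide to an alkyne, 205 steps: -75.4 kcal/mol, 18%; a 1,3-dipolar cycloaddition of a sulfine (a thiocarbonyl oxide) to an alkene, 299 steps: -30.6 kcal/mol, 37%; this step's class, 90 steps: +11.2 kcal/mol, 60%.

Eight of ten or more of the steps of this step's class keep within 2 points of its median; allow for as much on a next step of the class. On the same geometries the more reliable ωB97M-V/def2-TZVP gives this step a barrier of 35.5 kcal/mol and a reaction energy of +17.8 kcal/mol. At ωB97M-V/def2-TZVP the median reaction energy for this step's class would be about +14 kcal/mol in place of +11.2 kcal/mol. At ωB97M-V/def2-TZVP the median reaction energy for the 1,3-dipolar cycloaddition of a nitrile sulfide to an alkyne would be about -83 kcal/mol in place of -75.4 kcal/mol. At ωB97M-V/def2-TZVP the median reaction energy for the 1,3-dipolar cycloaddition of a sulfine to an alkene would be about -27 kcal/mol in place of -30.6 kcal/mol.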